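`C=C([C:9](N)=[O:7])[CH2:2][NH2:1]`

Both reactants carry the same skeleton: a terminal alkene carbon bearing a primary amide on one side and an amine-bearing carbon, C2, on the other. The hydrogen member is `C=C([CH2:2][NH2:1])[C:9](N)=[O:7]` and the methyl member is `C=C([C:9](N)=[O:7])[CH:2](C)[NH2:1]`. The one change sits on C2 itself, an atom that gives up a bond in the reaction. Written out for the hydrogen member, the step is `C=C([C:9](N)=[O:7])[CH2:2][NH2:1]>>[H]/[N:1]=[CH:2]/C(=C)[CH:9](N)[OH:7]`.

Comparing reactant and product as drawn, two hydrogens change places inside one molecule. C2-H2 breaks and C9-H2 forms. N1-H1 breaks and O7-H1 forms. C2-N1 rises to a double bond and C9-O7 drops to a single bond. The reacting atoms make a ring of six atoms at the saddle point.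

The forecaster reasoned that C2 gives up H2 with its electron pair and would carry partial positive charge at the saddle point. It reasoned that an extra alkyl group should stabilise such a carbon by feeding electron density into it. The forecaster argued that the methyl group would also stabilise the imine product, and that this should pull the transition state down as well. Any penalty from the added group around C2 was expected to count for little against that gain. The methyl member was therefore expected to have the easier step, by a clear margin.

A word on the energies: barriers are counted from the reactant as the data set optimised it on its own; unless something else is named they are given in electronic energy, in the gas phase, at B3LYP-D3/TZVP. The energies are the RGD1 data set's own, at B3LYP-D3/TZVP; the set assigned each saddle point to its reaction with a trained classifier and reports no path followed from any of them at a DFT level; bond orders and charges are ours, at B3LYP-D3(BJ)/def2-SVP on the data set's geometries. The calculation gives this for the pair: the barrier in electronic energy at B3LYP-D3/TZVP in the gas phase (above the reactant as the data set optimised it on its own) of the methyl member lies 7.3 kcal/mol below that of the hydrogen member. On which member it is: the blind forecast that the methyl member would have the lower barrier holds: the barrier in electronic energy at B3LYP-D3/TZVP in the gas phase (above the reactant as the data set optimised it on its own) for the methyl member, 71.2 kcal/mol, is lower than that for the hydrogen member, 78.5 kcal/mol. On the size of the gap: the blind forecast of 2.5 kcal/mol for the gap by which the methyl member would lie below the other, both barriers taken in electronic energy at B3LYP-D3/TZVP in the gas phase (above the reactant as the data set optimised it on its own), came out 4.8 kcal/mol too small.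

The methyl group stands on C2. The bond to ask about next is C2-H2, and with it the bond that takes up H2. For reading how far a bond has come, bond orders are Wiberg bond orders in the IAO basis, at B3LYP-D3(BJ)/def2-SVP on the data set's geometries. In the hydrogen member C2-H2 is further along than C9-H2 at the transition state of the hydrogen member, and C9-H2 is further along than O7-H1 at the transition state of the hydrogen member. In the methyl member C2-H2 is further along than C9-H2 at the transition state of the methyl member, and at the transition state of the methyl member, O7-H1 is less advanced than C9-H2. For the amine hydrogen, at the transition state of the hydrogen member, N1-H1 and O7-H1 are about equally far along, and at the transition state of the methyl member, N1-H1 and O7-H1 are about equally far along. On the position of the saddle point, the transition state is early in both members.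

Now the distances. The calculation gives 1.46 Å for C9-H2 and 1.71 Å for O7-H1 and 1.93 Å for C2-H2 and 1.05 Å for N1-H1 at the transition state of the hydrogen member. Set side by side for the bond that receives H2, C9-H2 at the transition state of the methyl member, 1.50 Å, is longer than that bond at the transition state of the hydrogen member, 1.46 Å. For the rest, the two members are about the same in the O7-H1 distance, the C2-H2 distance, the N1-H1 distance, the share of its change in bond order that C9-H2 has made, the share of its change in bond order that O7-H1 has made, the share of its change in bond order that C2-H2 has made and the share of its change in bond order that N1-H1 has made, all at the transition state. On the product side, the reaction energy in electronic energy at B3LYP-D3/TZVP in the gas phase (between the molecules of the two sides, each as the data set optimised it on its own) for the hydrogen member, 24.9 kcal/mol, is higher than that for the methyl member, 21.6 kcal/mol.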